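`CC[CH:1]=[N+:7]=[N-:6].C1[CH:4]=[CH:3]1`

How high is the barrier when a diazo compound adds across cyclopropene, and how far does it differ with the surroundings?

Take the ring of five reacting atoms at the saddle point, C1, N7, N6, C3 and C4, and read them off the reaction as drawn: `CC[CH:1]=[N+:7]=[N-:6].C1[CH:4]=[CH:3]1>>CC[C@@H:1]1[N:7]=[N:6][C@@H:3]2C[C@H:4]12`. On the left stand two separate molecules. The diazo compound is a chain: C1 carries an ethyl group and one hydrogen, C1 is double-bonded to N7, and N7 is double-bonded to the end atom N6. N7 bears a formal plus charge and N6 a formal minus charge. Cyclopropene is a three-membered ring in which C3 and C4 share the double bond, each with one hydrogen, and a methylene carbon closes the ring.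

The chain has two ends, C1 and N6, and the double bond has two carbons, C3 and C4. On the right, C1 is joined to C4 and N6 is joined to C3. So C1-C4 forms and N6-C3 forms. C1 now has four neighbours: the ethyl group, its hydrogen, N7 and C4. C1-N7 drops to a single bond, and C4-C3 drops to a single bond as well. The three-membered ring stays, and the formal charges are gone. Both nitrogens stay too, joined by a double bond as drawn on each side of the arrow. The product is bicyclic: a new ring through both nitrogens shares C3 and C4 with the three-membered ring. What remains to ask is how high the saddle point stands.

Each number in a solvent rests on single points at the gas-phase geometries, in electronic energy at B3LYP-D3(BJ)/def2-SVP, and is set against the gas phase; the barrier is counted from the complex of the two partners; up to 0.5 kcal/mol counts as about the same. For this saddle point the calculation finds a barrier of 8.6 kcal/mol in the gas phase. The saddle point holds the ring of C1, N7, N6, C3 and C4, with the ethyl group and the methylene carbon outside it. The conductor-like model lowers the barrier by 0.1 kcal/mol in acetonitrile and leaves it unchanged to the tenth of a kcal/mol in toluene: both count as about the same as in the gas phase. SMD leaves the barrier unchanged to the tenth of a kcal/mol in acetonitrile and raises it by 0.2 kcal/mol in toluene: both count as about the same as in the gas phase. For each solvent the two continuum models, the conductor-like one and SMD, give barriers within 0.5 kcal/mol of each other. Charges are IAO charges. The labelled atoms are C1, N7 and N6 of the diazo chain and C3 and C4 of the double bond in cyclopropene; at them C1-C4 and N6-C3 form, while C1-N7 and C4-C3 each drop to a single bond. At the transition state the labelled atoms bear 0.16 e less charge, signs aside, than at the reactant end of the path. In every 100 steps computed alike whose labelled atoms bear over 0.10 e less charge, signs aside, at the transition state, acetonitrile in the conductor-like model lowers the barrier in 31, raises it in 33 and leaves it about the same in 36: this step belongs to the 36 with about the same barrier; in SMD acetonitrile leaves this step's barrier about the same.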